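At the reactant end of the path no bond has started to change, and the two molecules still carry every bond they came with. The whole step as drawn is `C1CC(/[CH:4]=[S+:7]/[O-:6])C1.FC(F)(F)[C:9]#[CH:8]>>FC(F)(F)[C:9]1=[CH:8][O:6][S:7][C@H:4]1C1CCC1`. The step drawn here, read from left to right, is a 1,3-dipolar cycloaddition of a sulfine (a thiocarbonyl oxide) to an alkyne.

Take the sulfine: `C1CC(/[CH:4]=[S+:7]/[O-:6])C1`. Its reacting chain of three atoms runs C4, S7, O6. C4 is double-bonded to S7 and S7 is single-bonded to O6; S7 carries a formal plus charge and O6 a formal minus charge. C4 has one hydrogen and a cyclobutyl group, a saturated four-membered carbon ring attached through one of its ring carbons.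

The alkyne is `FC(F)(F)[C:9]#[CH:8]`, with a carbon-carbon triple bond between C9 and C8. C8 is the terminal carbon and carries one hydrogen. C9 carries the trifluoromethyl group, so one end of the triple bond has a hydrogen on it and the other a carbon with three fluorines.

Now walk the atoms across to the product, `FC(F)(F)[C:9]1=[CH:8][O:6][S:7][C@H:4]1C1CCC1`. Two bonds form: C4-C9 joins the sulfine carbon to the alkyne carbon that holds the trifluoromethyl group, and O6-C8 joins the sulfine oxygen to the alkyne carbon that holds the hydrogen. Seen from the sulfine, both ends of the chain pick up a new neighbour while S7 in the middle picks up none. Seen from the alkyne, both carbons of the triple bond pick up a new neighbour. No bond comes apart in this step: every atom joined at the start is still joined to the same neighbours at the finish. C4-S7 drops to a single bond. C9-C8 drops from a triple to a double bond. O6-S7 is drawn as a single bond on both sides of the arrow, and the formal charges on S7 and O6 are gone in the product.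

The new ring in the product has five atoms: going round it gives C4, S7, O6, C8, C9 and back to C4. Its one double bond lies between C9 and C8. C8 keeps its hydrogen and has O6 as its other new neighbour. C4 keeps its hydrogen and its cyclobutyl group, has C9 as a fourth neighbour, and is drawn as a stereocentre with a defined configuration. The cyclobutyl and trifluoromethyl groups stand on adjacent ring atoms, C4 and C9. At the saddle point the reacting atoms C4, S7, O6, C8 and C9 form a ring of five atoms.

At B3LYP-D3(BJ)/def2-SVP in the gas phase: electronic energies, counted from the complex of the two partners; a bond's progress is the share made of its change in Wiberg bond order between the path's two ends. This step's barrier is 13.6 kcal/mol and its reaction energy -67.4 kcal/mol. The saddle point has C4-C9 at 2.34 Å (bond order 0.28) and O6-C8 at 2.05 Å (bond order 0.34). There the two forming bonds have come 28% of their way on the mean; in its class, 405 steps computed alike, the median is 30% and eight of ten lie between 28% and 31%: this step lies at the lower edge of that span, within a point of its end. Of these steps the half with a reaction energy of -57.5 kcal/mol or under has its saddle points at a median of 29%, the other half at 30%: within a point of each other: in this class the two halves do not part; this step is of the more downhill half. Beside two other classes computed alike, from the most downhill on, each with its median reaction energy and the median of how far the bonds have come at its saddle points: this step's own class, 405 steps: -57.5 kcal/mol, 30%; 97 steps of the kind a transfer of two hydrogens from an amine borane to a carbonyl group: -15.3 kcal/mol, 38%; 152 steps of the kind a [1,5]-sigmatropic shift of a silyl group around a cyclopentadiene ring: +1.4 kcal/mol, 51%. In this step's class the bonds have come within 2 points of the class's median in eight of ten or more of the steps: so much to allow for on a next step of the class. Oxidised sulfur needs a larger basis than def2-SVP. On the same geometries the more reliable ωB97M-V/def2-TZVP gives this step a barrier of 21.4 kcal/mol and a reaction energy of -57.0 kcal/mol. At ωB97M-V/def2-TZVP the median reaction energy for this step's class would be about -50 kcal/mol in place of -57.5 kcal/mol.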